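Let us start with what the drawing shows. In `[H]/N=[C:7](/[O:5][CH:2]=C)[O:1]N` the carbon C7 carries three heteroatoms: an imine nitrogen with its hydrogen, the oxygen O5 and the oxygen O1. O5 is tied on its other side to C2, the inner carbon of a vinyl group, whose partner is a terminal methylene. O1 bears an amino group. So C7 sits between two oxygens, one leading to a vinyl carbon and one leading to nitrogen.

Now we look at the products, `N=[C:7]=[O:5]` and `C=[CH:2][O:1]N`. The vinyl group has changed oxygens. C2-O1 forms, C2-O5 breaks, and C7-O1 breaks. O5 stays with C7, and C7-O5 rises to a double bond, which leaves a fragment where C7 is doubly bonded to nitrogen on one side and to O5 on the other. The amino group stays on O1 throughout, and the vinyl double bond is drawn the same on both sides.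

If we trace the reacting atoms, we go from C2 to O5, on to C7, on to O1 and back to C2. At the saddle point these reacting atoms form a ring of four atoms.

What do we want to know? How high is the saddle point above the reactant minimum? And how far does that number differ when the same structures are handed to other levels?

Before any energy goes on the board we fix our convention: the level is B3LYP-D3(BJ)/def2-SVP in the gas phase and the energies are given in electronic energy, unless something else is named; a barrier is counted from the minimum at the reactant end of the path.

With every structure on the path optimised there and the other levels applied as single points, here is the climb for this vinyl transfer: keeping the structures of the saddle point and of the minima on both sides as B3LYP-D3(BJ)/def2-SVP gave them, the barrier in electronic energy above the minimum at the reactant end of the path in the gas phase is 58.2 kcal/mol at B3LYP-D3(BJ)/def2-SVP, 59.0 kcal/mol at B3LYP/def2-SVP, 62.0 kcal/mol at M06-2X/def2-TZVP and 59.2 kcal/mol at ωB97M-V/def2-TZVP.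

Next we ask about the two ends of the path. At the geometry's own level we have a reaction energy in electronic energy between the minima at the two ends of the path at B3LYP-D3(BJ)/def2-SVP in the gas phase that comes to -12.7 kcal/mol. Leaving out the dispersion term, we write down a reaction energy in electronic energy between the minima at the two ends of the path at B3LYP/def2-SVP//B3LYP-D3(BJ)/def2-SVP in the gas phase that comes to -14.3 kcal/mol. Then comes a reaction energy in electronic energy between the minima at the two ends of the path at M06-2X/def2-TZVP//B3LYP-D3(BJ)/def2-SVP in the gas phase that comes to -10.3 kcal/mol. The fourth entry is a reaction energy in electronic energy between the minima at the two ends of the path at ωB97M-V/def2-TZVP//B3LYP-D3(BJ)/def2-SVP in the gas phase that comes to -10.8 kcal/mol.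

Now the shifts of the barrier, in the same order of levels. For the dispersion term, at B3LYP-D3(BJ)/def2-SVP, in electronic energy, the D3(BJ) dispersion term moves the barrier, counted from the minimum at the reactant end of the path, by 0.8 kcal/mol, which counts as about the same. Then, going from B3LYP-D3(BJ)/def2-SVP to M06-2X/def2-TZVP//B3LYP-D3(BJ)/def2-SVP, in electronic energy in the gas phase, raises the barrier, counted from the minimum at the reactant end of the path, by 3.8 kcal/mol. And for the remaining level, going from B3LYP-D3(BJ)/def2-SVP to ωB97M-V/def2-TZVP//B3LYP-D3(BJ)/def2-SVP, in electronic energy in the gas phase, raises the barrier, counted from the minimum at the reactant end of the path, by 1.1 kcal/mol.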